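`CC(=O)[CH:8]=[N+:3]=[N-:7].C[C:5]([N+](=O)[O-])=[CH2:2]`

Two new bonds have to be made in this reaction: C8-C5 forms between the carbon of a diazo group and the substituted carbon of a carbon-carbon double bond, and N7-C2 forms between the terminal nitrogen of the diazo group and the methylene end of that double bond. No bond breaks. C8-N3 drops to a single bond, and C5-C2 drops to a single bond. N3-N7 is drawn as a double bond in the reactant and in the product. The whole change, with labels on the reacting atoms, is `CC(=O)[CH:8]=[N+:3]=[N-:7].C[C:5]([N+](=O)[O-])=[CH2:2]>>CC(=O)[C@H:8]1[N:3]=[N:7][CH2:2][C@:5]1(C)[N+](=O)[O-]`.

The first reactant, `CC(=O)[CH:8]=[N+:3]=[N-:7]`, is a small ketone. Its acetyl group stands on C8, which also carries one hydrogen. N3 bears a formal positive charge and N7, at the end of the chain, a formal negative charge. The second reactant, `C[C:5]([N+](=O)[O-])=[CH2:2]`, is a propene with a nitro group on its central carbon. C5 carries that nitro group and a methyl group, and C2 carries two hydrogens.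

The product, `CC(=O)[C@H]1N=NC[C@]1(C)[N+](=O)[O-]`, contains a five-membered ring of three carbons and two nitrogens. Going round this ring in `CC(=O)[C@H:8]1[N:3]=[N:7][CH2:2][C@:5]1(C)[N+](=O)[O-]`, the atoms come in the sequence C8, N3, N7, C2, C5. Each group stays on the atom that bore it in the reactants. The acetyl group and the hydrogen sit on C8, the nitro and methyl groups sit on the neighbouring ring carbon C5, and C2 is a ring methylene. N3 and N7 are drawn without formal charges in the product, as a ring azo unit. C8 and C5 are both drawn as stereocentres.

This reaction's class has a card, which rests on 55 reactions of our own computing; each is, as drawn, a 1,3-dipolar cycloaddition of a diazo compound to an alkene, and has a path that joins its two ends; all of them are computed here along the path that bonds the substituted carbon of the alkene to the carbon end of the dipole, pair a diazo compound with a 1,1-disubstituted alkene, and vary in the group on the diazo carbon and in the second group on the carbon that bears a methyl group. At ωB97M-V/def2-TZVP//B3LYP-D3(BJ)/def2-SVP in the gas phase, all energies are electronic; a barrier counts from the separated molecules. The card's barriers have a median of 18.8 kcal/mol; eight of ten lie between 13.5 kcal/mol and 24.3 kcal/mol. How far such an estimate carries, the members show: left out in turn and given the median of the others, they are missed by 3.3 kcal/mol on the mean; for 47% of them the estimate lies within two kcal/mol. Made without this reaction, the estimate is 19.0 kcal/mol. The calculation gives a barrier of 18.0 kcal/mol. This barrier lies inside the span in which eight of ten of the card's barriers lie. At 1.0 kcal/mol too high, the estimate's miss is smaller than the card's mean error of 3.3 kcal/mol. At the saddle point, for C8-C5 eight of ten of the card's reactions have 2.23 Å to 2.31 Å, the card estimates 2.27 Å, and the calculation gives 2.26 Å; for N7-C2 eight of ten of the card's reactions have 2.04 Å to 2.27 Å, the card estimates 2.13 Å, and the calculation gives 2.01 Å. Judged by how far the bond changes have come, the transition state is central.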